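What is the barrier of the step `C[Si:3](C)(C)[C:1](CC#N)=[O:5]>>C[Si:3](C)(C)[O:5][C:1]CC#N`, what are the lengths of the two bonds that form and break at the transition state, and where on the path does that transition state stand?

The forecaster could see the two structures, the bonds that change, the level, the medium and what was asked. It could see no number of the calculation.

The structures are plain to read. On the left, C1 carries O5 by a double bond, and it also carries Si3 and a carbon chain that ends in the cyano group. Si3 bears three methyl groups. On the right, Si3 sits on O5, and C1 keeps O5 and the chain as its two neighbours. So Si3-O5 forms, Si3-C1 breaks, and C1-O5 drops to a single bond. Neither the methyl groups nor the chain take part in any bond that forms or breaks. As drawn, from left to right, this step is a 1,2-shift of silicon from carbon to oxygen in an acylsilane.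

The forecaster pictured silicon moving across the carbon-oxygen bond while partly bonded to both atoms. The forecaster reasoned that silicon should trade its bond to carbon for a much stronger bond to oxygen. It expected the cost of turning the carbonyl into a divalent carbon to make the step uphill all the same. The forecaster argued that the sacrifice of a strong pi bond should set the height of the barrier. The forecaster concluded that an uphill step should have a transition state resembling the product, placed late along the path. The silicon-carbon bond should then be stretched beyond a normal single bond at that point. The forming silicon-oxygen bond should already stand close to its final length.

Now to the calculation. Unless something else is named, an energy here is an enthalpy at ωB97M-V/def2-TZVP on geometries from B3LYP-D3(BJ)/def2-SVP in the gas phase, and a barrier is counted from the reactant at its lowest located minimum. The path has a single stage.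

The first question is the height of the climb. On that path the calculation gives a barrier in enthalpy above the reactant at its lowest located minimum at ωB97M-V/def2-TZVP//B3LYP-D3(BJ)/def2-SVP in the gas phase that comes to 31.5 kcal/mol. The blind forecast of 32.0 kcal/mol for the barrier in enthalpy above the reactant at its lowest located minimum at ωB97M-V/def2-TZVP//B3LYP-D3(BJ)/def2-SVP in the gas phase was 0.5 kcal/mol too high, which counts as a hit.

What the whole step costs comes next: the computed value is a reaction energy of 23.4 kcal/mol in enthalpy between the separate, relaxed molecules of the two sides at ωB97M-V/def2-TZVP//B3LYP-D3(BJ)/def2-SVP in the gas phase.

The geometry of the saddle point is the next question, beginning with the bond that breaks. The path opens with an Si3-C1 distance of 1.95 Å at the reactant end of the path. The saddle point has an Si3-C1 distance of 2.06 Å at the transition state. The forecast of 2.25 Å for Si3-C1 was 0.19 Å too long.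

The bond that forms is the second distance to look at. The product has an Si3-O5 distance of 1.77 Å at the product end of the path, and the saddle point has an Si3-O5 distance of 1.91 Å at the transition state. The forecast of 1.95 Å for Si3-O5 was 0.04 Å too long, which counts as a hit.

Charges and bond orders describe the same point. By bond order is meant the Wiberg bond order in the IAO basis, by charge the IAO charge, at B3LYP-D3(BJ)/def2-SVP. On silicon, the reactant has a charge of 1.04 e on Si3 at the reactant end of the path, and the saddle point has a charge of 1.23 e on Si3 at the transition state. On the carbon, the pair is a charge of 0.14 e on C1 at the reactant end of the path and a charge of 0.06 e on C1 at the transition state. On the oxygen, the pair is a charge of -0.36 e on O5 at the reactant end of the path and a charge of -0.44 e on O5 at the transition state. The saddle point stands with Si3-O5 with a bond order of 0.37, Si3-C1 with a bond order of 0.46 and C1-O5 with a bond order of 1.67.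

The remaining question is where on the path this saddle point lies. Si3-O5 has made 56% of its change in bond order, and Si3-C1 has made 45% of its change in bond order. The two forming and breaking bonds have made 50% of their change in bond order on average. The blind forecast that the transition state would be late does not hold: the saddle point is central.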